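In `CS[C:2](=[S:1])[O:4][CH2:5][CH2:8]C(=O)N(C)C`, C2 carries the thiocarbonyl sulfur S1, a methylthio group and O4. O4 links C2 to the methylene C5, and C5 is joined to C8, which bears H8 and the dimethylamide group. The step as drawn is `CS[C:2](=[S:1])[O:4][CH2:5][CH2:8]C(=O)N(C)C>>CS[C:2]([SH:1])=[O:4].CN(C)C(=O)[CH:8]=[CH2:5]`. The step drawn here, read from left to right, is a Chugaev elimination. Reading across the arrow, H8-S1 forms, H8-C8 breaks and C5-O4 breaks. In the same step, C8-C5 rises to a double bond, O4-C2 rises to a double bond and C2-S1 drops to a single bond. The reacting atoms S1, C2, O4, C5, C8 and H8 form a ring of six atoms at the transition state.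

The forecaster reasoned that the amide carbonyl next to C8 would acidify H8 and conjugate with the forming double bond, lowering the barrier. The forecaster argued that the primary carbon C5 would get no carbocation-like stabilisation, which would raise the barrier. The forecaster concluded that these two effects would roughly cancel. For the overall energy, the forecaster reasoned that swapping the carbon-sulfur double bond for a stronger carbon-oxygen double bond would pay strongly. The forecaster thought that the new carbon-carbon pi bond would cost something and that the new sulfur-hydrogen bond would win some of it back. The step should release energy overall, the forecaster concluded, with conjugation in the amide product aiding.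

Turning from structures to energies requires a convention. Barriers are counted from the reactant at its lowest located minimum; unless something else is named they are given in electronic energy, in the gas phase, at ωB97M-V/def2-TZVP//B3LYP-D3(BJ)/def2-SVP. For this saddle point the calculation gives a barrier in electronic energy above the reactant at its lowest located minimum at ωB97M-V/def2-TZVP//B3LYP-D3(BJ)/def2-SVP in the gas phase that comes to 44.3 kcal/mol. The blind forecast of 33.0 kcal/mol for the barrier in electronic energy above the reactant at its lowest located minimum at ωB97M-V/def2-TZVP//B3LYP-D3(BJ)/def2-SVP in the gas phase came out 11.3 kcal/mol too low.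

The count can also start at the end of the path itself. From there the calculation arrives at a barrier in electronic energy above the minimum at the reactant end of the path at ωB97M-V/def2-TZVP//B3LYP-D3(BJ)/def2-SVP in the gas phase that comes to 44.3 kcal/mol.

Next comes the level of theory. Keeping the structures of the saddle point and of the minima on both sides as B3LYP-D3(BJ)/def2-SVP gave them, the barrier in electronic energy above the reactant at its lowest located minimum in the gas phase is 37.4 kcal/mol at B3LYP-D3(BJ)/def2-SVP, 36.6 kcal/mol at B3LYP-D3(BJ)/def2-TZVP, 45.9 kcal/mol at M06-2X/def2-TZVP, 43.1 kcal/mol at ωB97X-D/def2-TZVP and 44.3 kcal/mol at ωB97M-V/def2-TZVP. The first comparison keeps the functional: set against B3LYP-D3(BJ)/def2-SVP, B3LYP-D3(BJ)/def2-TZVP//B3LYP-D3(BJ)/def2-SVP moves the barrier, counted from the reactant at its lowest located minimum, by 0.8 kcal/mol, which counts as about the same, both in electronic energy in the gas phase. The second swaps the functional too: set against B3LYP-D3(BJ)/def2-SVP, M06-2X/def2-TZVP//B3LYP-D3(BJ)/def2-SVP raises the barrier, counted from the reactant at its lowest located minimum, by 8.5 kcal/mol, both in electronic energy in the gas phase. The third swaps it once again: set against B3LYP-D3(BJ)/def2-SVP, ωB97X-D/def2-TZVP//B3LYP-D3(BJ)/def2-SVP raises the barrier, counted from the reactant at its lowest located minimum, by 5.7 kcal/mol, both in electronic energy in the gas phase.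

The step leads on to its products. The path closes with a reaction energy in electronic energy between the minima at the two ends of the path at ωB97M-V/def2-TZVP//B3LYP-D3(BJ)/def2-SVP in the gas phase that comes to 6.6 kcal/mol. A second value is a reaction energy in electronic energy between the minima at the two ends of the path at B3LYP-D3(BJ)/def2-SVP in the gas phase that comes to 5.1 kcal/mol. The two sides give a reaction energy in electronic energy between the separate, relaxed molecules of the two sides at ωB97M-V/def2-TZVP//B3LYP-D3(BJ)/def2-SVP in the gas phase that comes to 13.7 kcal/mol. The blind forecast of -8.0 kcal/mol for the reaction energy in electronic energy between the separate, relaxed molecules of the two sides at ωB97M-V/def2-TZVP//B3LYP-D3(BJ)/def2-SVP in the gas phase came out 21.7 kcal/mol too low.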